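Groups first. `CN(C)C(=O)[C:8]1=[CH:12][CH2:3][CH2:10][CH:6]=[CH:7]1` carries the dimethylamide group on C8, through the carbonyl carbon, and C3 and C10 are two neighbouring ring methylene carbons with only hydrogen on them. The partner is `[CH2:4]=[CH2:5]`, with only hydrogen on C4 and C5. As drawn, the whole step is `CN(C)C(=O)[C:8]1=[CH:12][CH2:3][CH2:10][CH:6]=[CH:7]1.[CH2:4]=[CH2:5]>>CN(C)C(=O)[c:8]1[cH:12][cH:3][cH:10][cH:6][cH:7]1.[CH3:4][CH3:5]`. As drawn, from left to right, this step is a transfer of two hydrogens from a dihydroarene to an alkene, drawn as one step.

The ring of the amide has six carbons, in the order C8, C12, C3, C10, C6, C7 and back to C8. C8-C12 and C6-C7 are its two double bonds as drawn, joined through the single bond C7-C8, and these four carbons make up the conjugated diene. C12, C6 and C7 each bear one hydrogen. C8 bears the amide carbon and stands two ring bonds from C3 and three from C10. C3 has C12 as its other ring neighbour, and C10 has C6.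

Two bonds break: H3-C3 and C10-H10. Two bonds form: H3-C4 and H10-C5. C4-C5 drops to a single bond. In the ring, C3-C10, C3-C12, C10-C6 and C7-C8, all drawn single in the diene, gain double-bond character, while C6-C7 and C8-C12 are drawn double only in the diene. The new ring is a benzene ring with the dimethylamide group on C8 and one hydrogen on each of C3 and C10. The other product is ethane, with the former H3 on C4 and the former H10 on C5. None of the bonds of the dimethylamide group is among those that change.

Both barriers are electronic energies in the gas phase, counted from the separated molecules, on geometries from B3LYP-D3(BJ)/def2-SVP. +4.1 kcal/mol: by so much this step's barrier moves from B3LYP-D3(BJ)/def2-SVP, 22.7 kcal/mol, to B3LYP-D3(BJ)/def2-TZVP, 26.8 kcal/mol. The class's own record, 32 steps computed alike: a median move of +4.1 kcal/mol, eight of ten from +3.4 kcal/mol to +4.9 kcal/mol: this step lies inside that span. In eight of ten or more of these steps the class's median, added to the barrier at B3LYP-D3(BJ)/def2-SVP, gave the barrier at B3LYP-D3(BJ)/def2-TZVP to within 0.8 kcal/mol: on a next step of the class computed alike allow for that much. For this step the sum is 26.8 kcal/mol and the barrier at B3LYP-D3(BJ)/def2-TZVP 26.8 kcal/mol: 0.0 kcal/mol apart, within the allowance; without the median added the miss is 4.1 kcal/mol; this step is itself among the 32 steps counted. This step's barrier is better taken from ωB97M-V/def2-TZVP, which on the same geometries gives 33.9 kcal/mol.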